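`C/[CH:1]=[CH:2]\O.N[CH:5]=[O:4]`

Which bonds have to be made, and which double bonds have to give way to single ones, among C1, C2, O4 and C5 in `C/[CH:1]=[CH:2]\O.N[CH:5]=[O:4]>>C[CH:1]1[O:4][CH:5](N)[CH:2]1O`? In this step a carbon-carbon bond forms, a carbon-oxygen bond forms, a carbon-carbon double bond becomes a single bond and a carbon-oxygen double bond becomes a single bond; the steps of its class, steps that start from two molecules, taken from a public data set and computed anew, all share this pattern of bonds between the same elements. In the steps of one class the same bonds change and the same ones share an atom; the members have at most 10 non-hydrogen atoms.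

What are the two molecules? One, `C/[CH:1]=[CH:2]\O`, is an enol: its double bond joins C1 and C2, C1 carries a methyl group and a hydrogen, and C2 carries a hydroxyl group and a hydrogen. The other, `N[CH:5]=[O:4]`, is formamide: C5 carries an amino group and a hydrogen and is double-bonded to O4.

Which end of the enol meets which end of the carbonyl group? The new C2-C5 bond joins the hydroxyl-bearing carbon of the enol to the carbonyl carbon of formamide. The new C1-O4 bond joins the methyl-bearing carbon of the enol to the carbonyl oxygen. C2-C1 drops to a single bond, and C5-O4 drops to a single bond.

What is new in the product? The molecule `C[CH:1]1[O:4][CH:5](N)[CH:2]1O` is an oxetane, with a ring of four atoms, C1, O4, C5 and C2. On that ring C1 bears the methyl group, C2 the hydroxyl group and C5 the amino group.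

Counted from the separated molecules: electronic energies, gas phase, geometries from B3LYP-D3(BJ)/def2-SVP throughout. From B3LYP/def2-SVP to B3LYP-D3(BJ)/def2-SVP this step's barrier goes from 64.5 kcal/mol to 59.7 kcal/mol: by -4.8 kcal/mol. Of its class 193 steps are computed alike: for them that move has a median of -5.7 kcal/mol, and eight of ten lie between -7.1 kcal/mol and -4.8 kcal/mol: this step lies at the upper edge of that span. For a next step of this class computed alike, add the class's median to its barrier at B3LYP/def2-SVP and allow 1.4 kcal/mol either way for the barrier at B3LYP-D3(BJ)/def2-SVP: in the class itself that held for eight of ten or more of the steps. With nothing added this step's barriers at B3LYP/def2-SVP and at B3LYP-D3(BJ)/def2-SVP lie 4.8 kcal/mol apart; the sum with the median, 58.8 kcal/mol, is 0.9 kcal/mol off, within the allowance. This step is one of the 193 steps counted.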